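Question: for the rearrangement `[H]/N=C(\C[C:4](=C)[NH2:1])[CH:6]=[O:2]>>[H]/N=C1\C[C:4](=C)[O:2][CH:6]1[NH2:1]`, what would one forecast from the drawn structures alone for the barrier, for the two new bonds at the saddle point and for the position of the saddle point, and what does the calculation give?

The forecaster could see the reactant `[H]/N=C(/[CH:6]=[O:2])C[C:4](=C)[NH2:1]`, the product `[H]/N=C1\C[C:4](=C)[O:2][CH:6]1[NH2:1]`, the list of bonds that change, and the method and medium. It could see no energy, no distance and no bond order. From the drawings anyone can read the following. In the reactant the amino nitrogen N1 sits on C4, which also carries a terminal methylene group, and C6 is the carbon of an aldehyde whose oxygen is O2. In the product N1 sits on C6, and O2 bridges C6 and C4 in a ring of five atoms. So N1-C6 forms, C4-O2 forms, C4-N1 breaks, and C6-O2 drops to a single bond. The four reacting atoms N1, C6, O2 and C4 make a ring of four atoms at the transition state.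

The forecaster reasoned that the groups would help in a limited way. It thought that the aldehyde carbon should accept the lone pair of the migrating nitrogen readily, and that the oxygen could attack C4 with some nucleophilic character. The forecaster argued that giving up a carbon-nitrogen sigma bond and a carbon-oxygen pi bond in one motion should be costly, with the four atoms forced toward a square arrangement. It expected the conjugation of the imine with the backbone to be partly disturbed as well, and on these reasons the barrier was expected to be high. The forecaster judged that reactant and product should be about equally well bonded, so it expected a central transition state with both new bonds partly made. It guessed that the nitrogen-carbon contact would be the shorter of the two, since the forecaster thought nitrogen the better nucleophile toward the aldehyde carbon.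

Now the calculation, geometry to begin with. The saddle point shows 1.50 Å for N1-C6 and 1.91 Å for C4-O2 and 1.86 Å for C4-N1 at the transition state. To judge what these distances mean for the bonding a convention is needed: bond orders are Wiberg bond orders in the IAO basis and charges are IAO charges, at B3LYP-D3(BJ)/def2-SVP on the data set's geometries. On how far each new bond has come: N1-C6 has made 88% of its change in bond order at the transition state, and C4-O2 has made 43% of its change in bond order. For the bond being given up, C4-N1 has made 53% of its change in bond order. The former carbonyl bond shows a bond order of 1.08 for C6-O2. Over the set, the three forming and breaking bonds have made 62% of their change in bond order on average, and the calculation gives a synchronicity of 0.78 at the transition state.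

The energies need their convention too: energies are given in electronic energy at B3LYP-D3/TZVP in the gas phase, unless something else is named, and a barrier is counted from the reactant as the data set optimised it on its own. The RGD1 data set gives the energies, at B3LYP-D3/TZVP; ours, on the set's geometries, are the bond orders and charges, at B3LYP-D3(BJ)/def2-SVP; the set assigned the saddle point to this reaction with a trained classifier, and it reports no path followed from it at a DFT level. For the forward direction the calculation gives a barrier of 68.2 kcal/mol in electronic energy at B3LYP-D3/TZVP in the gas phase (above the reactant as the data set optimised it on its own). The balance between the two sides comes out as a -0.2 kcal/mol reaction energy in electronic energy at B3LYP-D3/TZVP in the gas phase (between the molecules of the two sides, each as the data set optimised it on its own). For the way back the calculation gives a reverse barrier of 68.4 kcal/mol in electronic energy at B3LYP-D3/TZVP in the gas phase (above the product as the data set optimised it on its own).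

The verdicts follow item by item. On the barrier: the blind forecast of 45.0 kcal/mol for the barrier in electronic energy at B3LYP-D3/TZVP in the gas phase (above the reactant as the data set optimised it on its own) lies 23.2 kcal/mol under the calculated value. On the nitrogen-carbon distance: the blind forecast of 1.90 Å for N1-C6 at the transition state is 0.40 Å longer than the calculated value. On the carbon-oxygen distance: the forecast of 2.05 Å for C4-O2 is 0.14 Å longer than the calculated value and counts as a hit. On the position of the saddle point: the blind forecast that the transition state would be central does not hold: the saddle point is late.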